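What could the forecaster see, and what not? It had the drawn reactant `C[CH2:6][C@H:5](N)[C@@H:1](N)[CH:8]=O` and the two drawn products `N/[CH:5]=[CH:1]/N` and `C[CH2:6][CH:8]=O`, the list of bonds that change, and the method to be used. It had no energy, no length and no optimised geometry.

The drawings alone say this. C6 is the methylene carbon of the ethyl group on C5, and C8 is the aldehyde carbon on C1. C5-C6 breaks, C1-C8 breaks, and C6-C8 forms, while C1-C5 rises to a double bond. The reacting atoms C1, C5, C6 and C8 make up a ring of four atoms.

How did the reasoning go from there? The forecaster reasoned that an exchange of sigma bonds among four carbon centres is unfavourable by its orbitals when driven thermally. It argued that the migrating alkyl carbon has neither a lone pair nor a pi system to support a bridging position. The amino groups were expected to help somewhat, and the forecaster thought that they would leave the topology unchanged. The carbonyl group was expected to give scant help, since the forecaster pictured the new bond arriving in the sigma framework of the aldehyde carbon. From this it expected a very high barrier. The forecaster pictured the migrating carbon bridging its old and its new partner at like distances. With making and breaking thought to be in balance, the transition state should be central.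

What has to be known before anything else? Where C6 sits between its two partners at the saddle point. On the side of the new partner, the optimised structure has C6-C8 measuring 1.99 Å at the transition state. The forecast of 2.20 Å for C6-C8 is 0.21 Å longer than the calculated value. On the side of the old partner, the same structure shows C5-C6 measuring 2.39 Å. For this breaking bond, the forecast of 2.15 Å for C5-C6 is 0.24 Å shorter than the calculated value. The remaining bond of the ring is answered by a comparison: C1-C8 at the transition state, 1.60 Å, is shorter than C5-C6, 2.39 Å.

How far has each bond come? Lengths do not say that by themselves, and a convention is needed: the bond orders are of Wiberg's kind, in the IAO basis and the charges are IAO charges, at B3LYP-D3(BJ)/def2-SVP. By this count, C6-C8 stands at 52% of its change in bond order at the transition state, and C5-C6 stands at 77% of its change in bond order. For the bond to the aldehyde carbon, C1-C8 stands at 17% of its change in bond order. Across the set, on average the three forming and breaking bonds stand at 49% of their change in bond order. As to where the saddle point lies on the path, the blind forecast that the transition state would be central holds: the saddle point is central.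

How high is the climb? A convention comes before the energy as well: energies are given in electronic energy at ωB97M-V/def2-TZVP//B3LYP-D3(BJ)/def2-SVP in the gas phase, unless something else is named, and a barrier is counted from the minimum at the reactant end of the path. The calculation finds a barrier in electronic energy above the minimum at the reactant end of the path at ωB97M-V/def2-TZVP//B3LYP-D3(BJ)/def2-SVP in the gas phase that comes to 72.6 kcal/mol. The blind forecast of 70.0 kcal/mol for the barrier in electronic energy above the minimum at the reactant end of the path at ωB97M-V/def2-TZVP//B3LYP-D3(BJ)/def2-SVP in the gas phase lies 2.6 kcal/mol under the calculated value.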